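`C/[CH:9]=[CH:1]/[CH2:3][CH2:7]/[CH:4]=[CH:5]/c1ccccc1>>C[C@H:9]([CH:1]=[CH2:3])[C@H:5](c1ccccc1)[CH:4]=[CH2:7]`

`CO/[CH:5]=[CH:4]/[CH2:7][CH2:3]/[CH:1]=[CH:9]/C>>CO[C@H:5]([C@@H:9](C)[CH:1]=[CH2:3])[CH:4]=[CH2:7]`

The pair shown is made of two reactions of a single class: from left to right as drawn, a Cope rearrangement each time.

Same in both members: six labelled carbons, and the same bonds among them change. The left-hand side of each is one open chain running C9, C1, C3, C7, C4, C5, with a methyl group on C9 and two methylene carbons, C3 and C7, in the middle. The right-hand side of each is one branched molecule: C9 carries the methyl group and a vinyl group made of C1 and C3, and C5 carries a vinyl group made of C4 and C7. Bond by bond: C9-C5 forms. C3-C7 breaks. C1-C3 rises to a double bond. C7-C4 rises to a double bond. C9-C1 drops to a single bond. C4-C5 drops to a single bond. The one group changed is on C5: a phenyl group in the phenyl member, a methoxy group, attached through its oxygen, in the methoxy member. It sits directly on an atom whose bonds change, on both sides. On the left-hand side C5 is an alkene carbon; on the right-hand side it is a saturated carbon bonded to C9 and C4.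

For both members the reaction energy is taken between the reactant and the product, each at its lowest located minimum, right-hand side less left-hand side; only the kind of energy changes; level and medium stay B3LYP-D3(BJ)/def2-SVP and the gas phase; the four numbers rest on the structures optimised at B3LYP-D3(BJ)/def2-SVP, on which the harmonic frequencies are computed at the same level; lower means more negative or less positive, and a lower member is named only where the two differ by more than 1.0 kcal/mol; zero-point correction means adding, for each molecule, the energy that its harmonic vibrations keep at absolute zero.

Taken in electronic energy, the reaction energy is 7.8 kcal/mol in the phenyl member's case and 6.3 kcal/mol in the methoxy member's, so that the methoxy member lies 1.5 kcal/mol lower.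

In the zero-point-corrected energy, 7.6 kcal/mol is computed as the reaction energy of the phenyl member, 5.6 kcal/mol as that of the methoxy member: a difference of 2.0 kcal/mol, and the methoxy member lies lower.

The difference, the methoxy member's reaction energy less the phenyl member's, is what a formal exchange would cost or give: the methoxy member's reaction forwards together with the phenyl member's backwards.

The shifts from electronic energy to the zero-point-corrected energy are -0.2 kcal/mol (the phenyl member) and -0.7 kcal/mol (the methoxy member): the difference goes from -1.5 kcal/mol to -2.0 kcal/mol, a change of 0.5 kcal/mol.

The count for this class covers 218 pairs built from 172 reactions: the median shift of a reaction energy is 0.4 kcal/mol in size, the median change of a difference 0.2 kcal/mol; eight in ten differences change by 0.4 kcal/mol or less; for the 157 pairs that can be ranked in electronic energy, the ranking in the zero-point-corrected energy is the same in 149, reversed in none and too close to call in 8; this pair is part of that count.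

On a further pair from this class, carry the difference in electronic energy over unchanged; eight times out of ten the difference in the zero-point-corrected energy lies within 0.4 kcal/mol of that; the ranking is kept in 149 of 157 ranked pairs; single reaction energies are shifted at least twice as much, 0.4 kcal/mol against 0.2 kcal/mol in the median; the accuracy of the harmonic treatment is not what these counts test.

The rule, applied to this pair, misses by 0.5 kcal/mol, outside the 0.4 kcal/mol allowed; in electronic energy as in the zero-point-corrected energy, the lower reaction energy belongs to the methoxy member.

How often such an estimate holds was counted on some computed cases of the class; for further cases it may hold less often.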